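Start with the reactant as drawn, `[CH2-][N:9](C(O)=[C:5]=[OH+])[CH2:2]C`. N9 carries three carbon groups: an anionic methylene group, an ethyl group attached through C2, and a carbon that bears a hydroxyl group. That hydroxyl-bearing carbon is doubly bonded to C5, and C5 in turn is doubly bonded to a protonated oxygen, so C5 sits in the middle of a cumulated chain and has no substituent besides those two neighbours. The formal charges are a minus on the methylene carbon and a plus on the oxygen at C5.

Now the product, `C=[N:9]/C(O)=[C:5](/O)[CH2:2]C`. The ethyl group has left nitrogen and sits on C5. In terms of bonds, C2-N9 breaks and C2-C5 forms, and that is the whole list. The methylene carbon is now drawn doubly bonded to N9, the oxygen on C5 is an ordinary hydroxyl group, and both formal charges are gone. C5 is separated from N9 by one carbon, so the ethyl group moves from N9 across that carbon to C5.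

For somebody who wants to quote a barrier for this shift, two questions are open. How high is it, and how far does the number depend on the level chosen? A convention comes before any energy: barriers are counted from the minimum at the reactant end of the path; unless something else is named they are given in electronic energy, in the gas phase, at B3LYP-D3(BJ)/def2-SVP. The saddle point and the minima on both sides were optimised there, and the other levels are single points on those structures.

The shifts come next, level by level. Leaving out the dispersion term is the nearest change: in electronic energy in the gas phase, the change from B3LYP-D3(BJ)/def2-SVP to B3LYP/def2-SVP//B3LYP-D3(BJ)/def2-SVP moves the barrier, counted from the minimum at the reactant end of the path, by 0.1 kcal/mol, which counts as about the same. For the next level, in electronic energy in the gas phase, the change from B3LYP-D3(BJ)/def2-SVP to M06-2X/def2-TZVP//B3LYP-D3(BJ)/def2-SVP raises the barrier, counted from the minimum at the reactant end of the path, by 5.8 kcal/mol. For the remaining one, in electronic energy in the gas phase, the change from B3LYP-D3(BJ)/def2-SVP to ωB97M-V/def2-TZVP//B3LYP-D3(BJ)/def2-SVP raises the barrier, counted from the minimum at the reactant end of the path, by 4.2 kcal/mol.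

Then the barriers themselves, in the same order: with the saddle point and the minima on both sides kept as optimised at B3LYP-D3(BJ)/def2-SVP, the barrier in electronic energy above the minimum at the reactant end of the path in the gas phase comes to 42.0 kcal/mol at B3LYP-D3(BJ)/def2-SVP, 41.9 kcal/mol at B3LYP/def2-SVP, 47.8 kcal/mol at M06-2X/def2-TZVP and 46.2 kcal/mol at ωB97M-V/def2-TZVP.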